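`C[C:4](=[O:5])[N:2](C)[Si:1](C)(C)c1ccco1>>C/[C:4]([O:5][Si:1](C)(C)c1ccco1)=[N:2]\C`

`C[C:4](=[O:5])[N:2](C)[Si:1](C)(C)c1ccoc1>>C/[C:4]([O:5][Si:1](C)(C)c1ccoc1)=[N:2]\C`

The two reactions drawn here belong to one class: read from left to right, each is a 1,3-shift of a silyl group from nitrogen to oxygen.

The 2-furyl member and the 3-furyl member share the same working end. Each reactant is an acetamide with silicon on its nitrogen: C4 carries a methyl group, a double bond to O5 and a single bond to N2. N2 carries a methyl group of its own and Si1, and Si1 carries two methyl groups and a furan ring. The bond changes are the same in both reactions. Si1-O5 forms and Si1-N2 breaks. C4-O5 drops to a single bond, and N2-C4 rises to a double bond.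

The one change between the members lies in how the furan ring is tied to silicon. In the 2-furyl member, the ring carbon bonded to silicon is also bonded to the ring oxygen. In the 3-furyl member, one ring carbon stands between those two atoms. Either way, the ring sits directly on Si1, the atom that makes one bond and loses another, and no bond of the ring changes as drawn. Each product is a silyl imidate: Si1, with its two methyl groups and its furan ring, sits on O5, and N2 keeps its methyl group.

The two barriers have one kind of zero: the reactant at its lowest located minimum; no lower barrier is named where the two lie within 1.0 kcal/mol; every barrier below is an electronic energy in the gas phase; both levels are asked on one set of geometries, optimised at B3LYP-D3(BJ)/def2-SVP.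

At B3LYP-D3(BJ)/def2-SVP the barrier is 17.1 kcal/mol for the 2-furyl member and 18.3 kcal/mol for the 3-furyl member; the gap is 1.2 kcal/mol, and the lower barrier is the 2-furyl member's.

The 2-furyl member comes to a barrier of 14.9 kcal/mol at ωB97M-V/def2-TZVP, the 3-furyl member to one of 15.7 kcal/mol: 0.8 kcal/mol apart, and so too close to call.

With the change of level the 2-furyl member's barrier moves by -2.2 kcal/mol and the 3-furyl member's by -2.6 kcal/mol; with its sign, as the 3-furyl member's barrier less the 2-furyl member's, the gap reads +1.2 kcal/mol and then +0.8 kcal/mol: a move of 0.4 kcal/mol.

With 244 pairs of 171 reactions of this class counted, by size, the median move is 2.1 kcal/mol for a barrier and 0.4 kcal/mol for a gap, and eight gaps of ten move by 0.8 kcal/mol or less; where the gap is called at B3LYP-D3(BJ)/def2-SVP, in 162 pairs, the order holds at ωB97M-V/def2-TZVP in 134, turns in none and is too close to call in 28; this pair is among those counted.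

If a further pair of this class is in question, the gap at ωB97M-V/def2-TZVP is estimated as the gap at B3LYP-D3(BJ)/def2-SVP, plus or minus 0.8 kcal/mol in eight cases of ten; a single barrier is another matter: its median move, 2.1 kcal/mol, is at least twice the gap's, 0.4 kcal/mol; none of these numbers says how accurate either level is.

The gap of this pair moves by 0.4 kcal/mol, which lies within the 0.8 kcal/mol of eight in ten; the 2-furyl member has the lower barrier at B3LYP-D3(BJ)/def2-SVP; at ωB97M-V/def2-TZVP the two are too close to call.

How often such an estimate holds was counted on some computed cases of the class; for further cases it may hold less often.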